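`CC(C)(C)OC(=O)[CH:2]=[N+:4]=[N-:6].C[C:3]#[C:1]C(F)F`

Look at the five reacting atoms that make up the ring at the saddle point, C2, N4, N6, C1 and C3, in this reaction: `CC(C)(C)OC(=O)[CH:2]=[N+:4]=[N-:6].C[C:3]#[C:1]C(F)F>>CC(C)(C)OC(=O)[C@H:2]1[N:4]=[N:6][C:1](C(F)F)=[C:3]1C`. As drawn, from left to right, this step is a 1,3-dipolar cycloaddition of a diazo compound to an alkyne. What can you read off the structures? C2 carries the tert-butyl ester group and one hydrogen, C3 a methyl group and C1 the difluoromethyl group. Two bonds form, C2-C3 and N6-C1. C2-N4 drops to a single bond, and the triple bond C3-C1 becomes a double bond.

The saddle point and the minima on both sides were optimised once, at B3LYP-D3(BJ)/def2-SVP, and every other level you meet here is a single point on those structures. Two questions are open. How high is the barrier at each level, and how far does each value lie from that of the optimisation level?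

For a start, the level is B3LYP-D3(BJ)/def2-SVP in the gas phase, the energies are given in electronic energy and a barrier is counted from the complex of the two partners, unless something else is named. The optimised structures give a barrier that comes to 23.1 kcal/mol in electronic energy above the complex of the two partners at B3LYP-D3(BJ)/def2-SVP in the gas phase. The two ends of the path are separated by a -37.2 kcal/mol reaction energy in electronic energy between the minima at the two ends of the path at B3LYP-D3(BJ)/def2-SVP in the gas phase.

Now the first single point, which has another basis set and carries no dispersion term. You get a barrier that comes to 24.4 kcal/mol in electronic energy above the complex of the two partners at B3LYP/6-31G(d)//B3LYP-D3(BJ)/def2-SVP in the gas phase. Beside that barrier stands a -39.3 kcal/mol reaction energy in electronic energy between the minima at the two ends of the path at B3LYP/6-31G(d)//B3LYP-D3(BJ)/def2-SVP in the gas phase. With B3LYP-D3(BJ)/def2-SVP as the reference, B3LYP/6-31G(d)//B3LYP-D3(BJ)/def2-SVP gives a barrier, counted from the complex of the two partners, that is 1.3 kcal/mol higher, in electronic energy in the gas phase.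

What do you find when that basis set stays and the dispersion term is back? This single point comes out with a barrier that comes to 21.8 kcal/mol in electronic energy above the complex of the two partners at B3LYP-D3(BJ)/6-31G(d)//B3LYP-D3(BJ)/def2-SVP in the gas phase. Its companion is a -40.1 kcal/mol reaction energy in electronic energy between the minima at the two ends of the path at B3LYP-D3(BJ)/6-31G(d)//B3LYP-D3(BJ)/def2-SVP in the gas phase. With B3LYP-D3(BJ)/def2-SVP as the reference, B3LYP-D3(BJ)/6-31G(d)//B3LYP-D3(BJ)/def2-SVP gives a barrier, counted from the complex of the two partners, that is 1.3 kcal/mol lower, in electronic energy in the gas phase.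

Keep the basis set once more and take another functional. You now read a barrier that comes to 24.1 kcal/mol in electronic energy above the complex of the two partners at M06-2X/6-31G(d)//B3LYP-D3(BJ)/def2-SVP in the gas phase. For the whole step the calculation has a -43.2 kcal/mol reaction energy in electronic energy between the minima at the two ends of the path at M06-2X/6-31G(d)//B3LYP-D3(BJ)/def2-SVP in the gas phase. With B3LYP-D3(BJ)/def2-SVP as the reference, M06-2X/6-31G(d)//B3LYP-D3(BJ)/def2-SVP moves the barrier, counted from the complex of the two partners, by no more than 1.0 kcal/mol, in electronic energy in the gas phase: the two values count as about the same.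

And the final level, with another functional and another basis set? It delivers a barrier that comes to 22.4 kcal/mol in electronic energy above the complex of the two partners at PBE0-D3(BJ)/def2-TZVP//B3LYP-D3(BJ)/def2-SVP in the gas phase. Across the step you see a -45.2 kcal/mol reaction energy in electronic energy between the minima at the two ends of the path at PBE0-D3(BJ)/def2-TZVP//B3LYP-D3(BJ)/def2-SVP in the gas phase. With B3LYP-D3(BJ)/def2-SVP as the reference, PBE0-D3(BJ)/def2-TZVP//B3LYP-D3(BJ)/def2-SVP moves the barrier, counted from the complex of the two partners, by no more than 0.7 kcal/mol, in electronic energy in the gas phase: the two values count as about the same.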